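`CC(=O)O[C:6]1=[CH:10][C:4](=[O:3])[C:8](=[O:1])[O:9]1`

A: Start with the ring, which has five atoms. C6 carries the acetoxy group, is joined to the ring oxygen O9 and has its double bond to C10. C4 bears the carbonyl oxygen O3. Next to it, C8 bears the carbonyl oxygen O1, so C8 sits between C4 and O9.

B: Write the step out as drawn.

A: It runs `CC(=O)O[C:6]1=[CH:10][C:4](=[O:3])[C:8](=[O:1])[O:9]1>>CC(=O)O[C:6]([CH:10]=[C:4]=[O:3])=[O:9].[C-:8]#[O+:1]`

B: What kind of step is that, and which bonds are involved?

A: As drawn, from left to right, this step is a loss of carbon monoxide from a furan-2,3-dione to an alpha-oxoketene. O9-C8 and C8-C4 break, and C8 leaves with O1 as carbon monoxide. O9-C6 rises to a double bond, C4-C10 rises to a double bond, C10-C6 drops to a single bond, and C8-O1 rises to a triple bond.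

B: What would one look for from the structures alone?

A: The forecaster reasoned that a bond between two carbonyl carbons would be weak. It thought that O9-C8 would have some double-bond character from the oxygen lone pair and that O9 should hold on to C8 for longer. The forecaster expected C8-C4 to stretch first and O9-C8 to follow in the same motion. It pictured a single transition state with no intermediate. The forecaster judged that a weak bond and favourable products would place the transition state midway. It also guessed how high the barrier would be for carbon monoxide leaving a ring with two adjacent carbonyl groups.

B: Before any figures, what is the yardstick?

A: For everything that comes, barriers are counted from the minimum at the reactant end of the path; unless something else is named they are given in electronic energy, in the gas phase, at B3LYP-D3(BJ)/def2-SVP. Bond orders are Wiberg bond orders in the IAO basis and charges are IAO charges.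

B: Take O9-C8 and C8-C4 then. Where do they stand partway up?

A: At 24% of the stretch of the path in which the bonds change the electronic energy at B3LYP-D3(BJ)/def2-SVP in the gas phase is 15.0 kcal/mol above the minimum at the reactant end of the path, with O9-C8 at 1.88 Å (bond order 0.42), C8-C4 at 1.68 Å (0.75).

B: How high is the top of the path?

A: The calculation gives a 19.1 kcal/mol barrier in electronic energy above the minimum at the reactant end of the path at B3LYP-D3(BJ)/def2-SVP in the gas phase. Beside it stands a 19.1 kcal/mol barrier in electronic energy above the minimum at the reactant end of the path at ωB97M-V/def2-TZVP//B3LYP-D3(BJ)/def2-SVP in the gas phase. The blind forecast of 32.0 kcal/mol for the barrier in electronic energy above the minimum at the reactant end of the path at B3LYP-D3(BJ)/def2-SVP in the gas phase was 12.9 kcal/mol too high.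

B: Where does the transition state lie?

A: The transition state lies at 45% of the stretch of the path in which the bonds change. The blind forecast that the transition state would be central does not hold: judged by how far the bond changes have come, the transition state is late.

B: Do O9-C8 and C8-C4 change together or one after the other?

A: O9-C8 is half changed at 21% of the stretch of the path in which the bonds change, and C8-C4 is half changed at 46% of that stretch. The blind forecast that C8-C4 would change before O9-C8 along the path does not hold: along the path C8-C4 lags behind O9-C8. As for the shape of the path, the forecast that the path would run in one stage holds: the path runs in one stage.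

B: What do O9-C8 and C8-C4 look like past the top?

A: At 75% of the stretch of the path in which the bonds change the electronic energy at B3LYP-D3(BJ)/def2-SVP in the gas phase is 14.6 kcal/mol above the minimum at the reactant end of the path, with O9-C8 at 2.37 Å (bond order 0.09), C8-C4 at 2.39 Å (0.13). The point at 75% of that stretch is not the path's end: its energy stands 7.0 kcal/mol above the minimum at the product end of the path. The step has a reaction energy of 7.6 kcal/mol in electronic energy between the minima at the two ends of the path at B3LYP-D3(BJ)/def2-SVP in the gas phase.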